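`C[C:9](N)=[N+:5]=[CH-:2].[CH4:1]`

Start with what the drawing settles. C9 carries a methyl group and an amino group and is doubly bonded to N5; N5 is doubly bonded in turn to C2, which holds one hydrogen. N5 bears the formal positive charge and C2 the formal negative one. The partner is methane, four hydrogens on C1 and no group beyond them. The reaction as drawn is `C[C:9](N)=[N+:5]=[CH-:2].[CH4:1]>>C[CH:9](N)/[N:5]=[CH:2]\[CH3:1]`.

Reading across the arrow, H1 leaves C1 and ends on C9, while C1 ends on C2. So C1-H1 breaks, and C9-H1 and C1-C2 are new bonds: two bonds form, one breaks. C9-N5 drops to a single bond, and both formal charges are gone from the product.

The saddle point of this step and the minima on both sides were optimised at B3LYP-D3(BJ)/def2-SVP; every other level here is a single point on those geometries. What has to be known before any barrier is quoted? How high does the saddle point lie, and how far does that figure depend on the level that assigns it? What does the dispersion term contribute? What does a change to ωB97M-V/def2-TZVP do?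

The level is B3LYP-D3(BJ)/def2-SVP in the gas phase and the energies are given in electronic energy, unless something else is named; a barrier is counted from the separated molecules.

A sceptic asks for the differences ahead of the barriers themselves. Take the dispersion term: at B3LYP-D3(BJ)/def2-SVP, in electronic energy, the D3(BJ) dispersion term lowers the barrier, counted from the separated molecules, by 3.9 kcal/mol. Next comes the change of functional and basis set at once: in electronic energy in the gas phase, the change from B3LYP-D3(BJ)/def2-SVP to ωB97M-V/def2-TZVP//B3LYP-D3(BJ)/def2-SVP raises the barrier, counted from the separated molecules, by 3.1 kcal/mol.

Those are differences, and each level still owes its own figure. On the geometries optimised at B3LYP-D3(BJ)/def2-SVP, the saddle point's and those of the minima on both sides, the barrier in electronic energy above the separated molecules in the gas phase comes to 41.7 kcal/mol at B3LYP-D3(BJ)/def2-SVP, 45.6 kcal/mol at B3LYP/def2-SVP and 44.8 kcal/mol at ωB97M-V/def2-TZVP.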